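The reactant `C[Si](C)(C)C[n:3]1[n:4][c:1](C)[o:6][c:5]1=O` carries three substituents at its reacting atoms: a trimethylsilylmethyl group on N3, a methyl group on C1 and an exocyclic carbonyl oxygen on C5. The silicon stands one methylene away from N3, bears three methyl groups of its own and lies outside the ring. The ring has five members, in the sequence N3, N4, C1, O6, C5; it contains two adjacent nitrogens and one oxygen between two carbons. The whole step is drawn as `C[Si](C)(C)C[n:3]1[n:4][c:1](C)[o:6][c:5]1=O>>C[Si](C)(C)C[N-:3][N+:4]#[C:1]C.O=[C:5]=[O:6]`. The step drawn here, read from left to right, is a loss of carbon dioxide from a 1,3,4-oxadiazol-2(3H)-one to a nitrile imine.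

One neutral molecule stands on the left, and two stand on the right: the open-chain `C[C:1]#[N+:4][N-:3]C[Si](C)(C)C` and `O=[C:5]=[O:6]`. Two ring bonds break, C1-O6 and N3-C5. These two cuts divide the ring into a three-atom fragment, made of N3, N4 and C1, and a two-atom fragment, made of C5 and O6. C5-O6 rises to a double bond, so C5 now bears two double bonds to oxygen, one of them the former carbonyl group. In the open-chain product, C1 bears its methyl group and a triple bond to N4, which carries a formal positive charge. N3 bears its trimethylsilylmethyl group and a formal negative charge, and it remains attached to N4.

Gas phase, electronic energies, barriers from the reactant at its lowest located minimum; the geometries come from B3LYP-D3(BJ)/def2-SVP. 55.0 kcal/mol at B3LYP-D3(BJ)/def2-SVP, 60.7 kcal/mol at ωB97M-V/def2-TZVP: this step's barrier moves by +5.7 kcal/mol between the two. Its class, 83 steps computed alike, has a median of +5.6 kcal/mol for that change, with eight of ten from +5.0 kcal/mol to +6.7 kcal/mol: this step lies inside that span. What to allow for on a next step of this class computed alike: 1.1 kcal/mol around the barrier at B3LYP-D3(BJ)/def2-SVP with the class's median added, as in eight of ten or more of these steps. For this step too the sum came within the allowance: 60.6 kcal/mol, 0.1 kcal/mol from its barrier at ωB97M-V/def2-TZVP; taken as it is, the barrier at B3LYP-D3(BJ)/def2-SVP misses that at ωB97M-V/def2-TZVP by 5.7 kcal/mol; this step is itself among the 83 steps counted.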